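Two bonds have to break in `COC(OC)[C:5]1=[C:8](C)[CH2:7][N:1]=[N:2][CH2:9]1>>COC(OC)[C:5]([C:8](C)=[CH2:7])=[CH2:9].[N:1]#[N:2]`: C7-N1 and C9-N2. No bond has to be made between atoms that start apart. What has to be made is bond order between atoms that are already joined: C7-C8 rises to a double bond, C5-C9 rises to a double bond and N2-N1 rises to a triple bond, while C8-C5 drops to a single bond.

The step drawn here, read from left to right, is a retro-Diels-Alder loss of dinitrogen from a 3,6-dihydropyridazine to a diene.

The reactant, `COC(OC)[C:5]1=[C:8](C)[CH2:7][N:1]=[N:2][CH2:9]1`, is a six-membered ring with two neighbouring nitrogen atoms joined by a double bond. Reading round the ring from C5, one meets C8, C7, N1, N2 and C9, and then C5 again. C7 and C9 are the two methylene carbons, each bonded to one nitrogen. C5 carries the dimethoxymethyl group, C8 carries the methyl group, and the carbon-carbon double bond of the ring lies between them. The two sides of the ring therefore differ: C7 stands next to the carbon with the methyl group, and C9 next to the carbon with the dimethoxymethyl group.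

Every ring atom stands in at least one of the bonds named above, and the substituents stand outside these changes. What remains of the ring carbons is the chain C7, C8, C5, C9 in `[CH2:7]=[C:8](C)[C:5](=[CH2:9])C(OC)OC`, where C5 and C8 are joined by a single bond and each has a double bond to its outer neighbour. One carbon-carbon double bond has given way to two. The two nitrogen atoms leave as `N#N`.

The path from one end to the other can now be followed, and the terms for it come here. What follows is electronic energy at B3LYP-D3(BJ)/def2-SVP in the gas phase wherever nothing else is named, with each barrier counted from the minimum at the reactant end of the path. Bond orders are Wiberg bond orders in the IAO basis and charges are IAO charges.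

The two bonds to watch are the carbon-nitrogen bonds, and the place to begin is near the start of the stretch in which the bonds change. At 3% of the stretch of the path in which the bonds change the electronic energy at B3LYP-D3(BJ)/def2-SVP in the gas phase is 3.4 kcal/mol above the minimum at the reactant end of the path, with C7-N1 at 1.58 Å (bond order 0.89), C9-N2 at 1.59 Å (0.88).

Where along the path does the transition state lie? The transition state comes at 29% of the stretch of the path in which the bonds change. Judged by how far the bond changes have come, the transition state is early.

The same two carbon-nitrogen bonds are the thing to look at in the saddle point itself. At 29% of the stretch of the path in which the bonds change the electronic energy at B3LYP-D3(BJ)/def2-SVP in the gas phase is 10.9 kcal/mol above the minimum at the reactant end of the path, with C7-N1 at 1.84 Å (bond order 0.59), C9-N2 at 1.84 Å (0.58).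

How high is that saddle point? The calculation puts the climb at a barrier of 10.9 kcal/mol in electronic energy above the minimum at the reactant end of the path at B3LYP-D3(BJ)/def2-SVP in the gas phase. Beside it stands a barrier of 14.1 kcal/mol in electronic energy above the minimum at the reactant end of the path at ωB97M-V/def2-TZVP//B3LYP-D3(BJ)/def2-SVP in the gas phase.

With different neighbours on the two sides of the ring, do C7-N1 and C9-N2 change together, or does one run ahead of the other? Along the path C9-N2 and C7-N1 change together. C9-N2 and C7-N1 are about equally far along at the transition state.

The two carbon-nitrogen bonds deserve one further look, near the close of the stretch in which the bonds change. At 98% of the stretch of the path in which the bonds change the electronic energy at B3LYP-D3(BJ)/def2-SVP in the gas phase is 20.5 kcal/mol below the minimum at the reactant end of the path, with C7-N1 at 2.53 Å (bond order 0.05), C9-N2 at 2.52 Å (0.05). At 98% of that stretch the path is not yet at its end: the energy there lies 11.0 kcal/mol above the minimum at the product end of the path. The step has a reaction energy in electronic energy between the minima at the two ends of the path at B3LYP-D3(BJ)/def2-SVP in the gas phase that comes to -31.5 kcal/mol.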